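`[H]/[N:4]=[CH:2]\C.O[C:1](O)=[O:3]`

Are N4-C1 and C2-O3 the bonds to be made in `[H]/[N:4]=[CH:2]\C.O[C:1](O)=[O:3]>>C[CH:2]1[O:3][C:1](O)(O)[NH:4]1`, and what becomes of C1-O3 and C2-N4? The steps classed with this one are steps that start from two molecules, taken from a public data set and computed anew; they share one pattern of bonds with it: a carbon-nitrogen bond forms, a carbon-oxygen bond forms, a carbon-nitrogen double bond becomes a single bond and a carbon-oxygen double bond becomes a single bond. Of a structure only the changing bonds, and which of them have an atom in common, decide on membership; 9 non-hydrogen atoms is the largest member's size.

What are the two molecules? The imine `[H]/[N:4]=[CH:2]\C` is ethanimine: C2 is double-bonded to N4 and carries a methyl group and one hydrogen, and N4 carries one hydrogen. The other molecule, `O[C:1](O)=[O:3]`, is carbonic acid: C1 is double-bonded to O3 and carries two hydroxyl groups, and O3 carries nothing further.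

Which atoms are joined? Each molecule brings one double bond to the step. N4-C1 forms between the imine nitrogen and the acid carbon, and C2-O3 forms between the imine carbon and the doubly bonded oxygen of the acid. C1-O3 drops to a single bond, and C2-N4 drops to a single bond.

What is new in the product `C[CH:2]1[O:3][C:1](O)(O)[NH:4]1`? It holds a four-membered ring of C2, O3, C1 and N4. C1 now bears N4, O3 and its two hydroxyl groups. C2 bears N4, O3, the methyl group and its hydrogen. N4 bears C1, C2 and its hydrogen. O3 bears C1 and C2 and no hydrogen.

The two barriers are taken from the separated molecules; one level serves throughout, B3LYP-D3(BJ)/def2-SVP in the gas phase, for geometries and harmonic frequencies too; in this class two molecules meet at the saddle point. The zero-point energy is the vibrational energy left at absolute zero; the saddle point's share less the starting point's is added to the electronic barrier. A correction of +0.4 kcal/mol leads from this step's barrier of 44.7 kcal/mol in electronic energy to 45.1 kcal/mol with zero-point energy. Among 46 steps of this class the correction runs from +0.9 kcal/mol to +2.3 kcal/mol in four cases of five, with +1.6 kcal/mol as its median; the step told here lies under that range. On a further step of the class add 1.6 kcal/mol to the electronic barrier and keep a margin of 0.7 kcal/mol: that held in at least four of five counted steps. Applied here the rule yields 46.3 kcal/mol, the calculation 45.1 kcal/mol; that leaves 1.2 kcal/mol, which is outside the margin.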